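On seeing the two structures, the forecaster thought the alkyne unactivated. It reasoned that the ring nitrogen near the triple bond would be only a mild inductive withdrawer and should lower the barrier by a small amount.

The reaction as drawn is `C([C@@H](c1ccccc1)NC(=O)c1cn(c2ncccc2c1=O)C[C:7]#[CH:8])C(Nc1ccccn1)=O.[N-:5]=[N+:1]=[N:2]C1CCCCC1>>[c:7]1(Cn2c3c(cccn3)c(=O)c(c2)C(N[C@H](c2ccccc2)CC(Nc2ncccc2)=O)=O)[n:2](C2CCCCC2)[n:1][n:5][cH:8]1`. As drawn, the step is a cycloaddition of an azide to a terminal alkyne that gives the 1,5-triazole. In the substrate the triple bond joins C7 and C8: C8 bears a hydrogen, and C7 bears the methylene group that links it to the ring nitrogen of the bicyclic core. In the azide, N2 bears the cyclohexyl ring, N1 is the central nitrogen and N5 is the terminal one. In the product, C8-N5 and C7-N2 are new bonds, and they close a ring that also holds N1. The methylene group stands on C7 and the cyclohexyl ring stands on N2, on neighbouring ring atoms.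

The forecaster was given the drawings, the changing bonds, the method and the questions, but no number. The forecaster expected the alkyne and the azide both to bend out of line, and it reasoned that this bending would cost the bulk of the barrier. It thought that simple pairs of an azide and an alkyne would give the general height. It also argued that contact between the azide and the large substrate would be partly lost at the saddle point and would add a small amount. For the geometry, the forecaster reasoned that C8 and N5 would be the closer pair at the transition state because neither end carried a substituent. It expected C7 and N2 to stand further apart because that pair carried both substituents, the cyclohexyl group among them.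

Now the calculation. The origin of energies and structures is OrbMol v2, a neural network potential. The potential approximates ωB97M-V with def2-TZVPD. A small network trained on like steps at the potential's target DFT level corrected geometries and energies alike. The zero is the complex of the two partners, with gas-phase electronic energy. The step as a whole comes with a reaction energy of -62.2 kcal/mol from one end of the path to the other. The saddle point presents a barrier of 28.4 kcal/mol. The blind forecast of 22.0 kcal/mol for the barrier lies 6.4 kcal/mol under the calculated value. The start is one located arrangement of the partners, in one conformer, which need not be the lowest.

Next the bonds. The charges and the Wiberg bond orders are those of GFN2-xTB. The triple bond of the substrate appears as C8-C7 with a bond order of 2.54 at the saddle. The azide shows N2-N1 with a bond order of 1.50 and N1-N5 with a bond order of 1.99. The new contacts have C8-N5 with a bond order of 0.35 and C7-N2 with a bond order of 0.24.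

For scale, the computation finds a C8-N5 distance of 1.35 Å at the product end and C7-N2 measuring 1.36 Å at the product end of the path. Back at the transition state, the computed structure has C8-N5 of length 1.99 Å at the saddle. The forecast of 2.04 Å for C8-N5 is 0.05 Å longer than the calculated value. The other new bond comes out with C7-N2 measuring 2.22 Å in the transition structure. The forecast of 2.25 Å for C7-N2 is 0.03 Å longer than the calculated value.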